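Begin with what the drawing shows. In `C/[N:5]=[N+:4](\C)[N-:1]c1ccccc1` the end atom N5 carries a methyl group and a double bond to N4. N4 carries another methyl group and the formal positive charge. The opposite end atom, N1, carries the phenyl group and the formal negative charge. In `[CH:2]#[CH:9]`, C2 and C9 carry hydrogen and nothing else.

As drawn, from left to right, this step is a 1,3-dipolar cycloaddition of an azimine to an alkyne.

What has to change? Two bonds form, N5-C2 and N1-C9, and `C[N:5]1[CH:2]=[CH:9][N:1](c2ccccc2)[N:4]1C` holds a ring of five atoms. N5-N4 drops to a single bond. C2-C9, a triple bond as drawn on the left, is a double bond in the ring.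

How high is the climb to the saddle point between these structures? To begin with, barriers are counted from the separated molecules; unless something else is named they are given in electronic energy, in the gas phase, at ωB97M-V/def2-TZVP//B3LYP-D3(BJ)/def2-SVP. For this pair the calculation finds a barrier in electronic energy above the separated molecules at ωB97M-V/def2-TZVP//B3LYP-D3(BJ)/def2-SVP in the gas phase that comes to 13.3 kcal/mol.

Where else can the count start? The same saddle point also has a barrier in electronic energy above the complex of the two partners at ωB97M-V/def2-TZVP//B3LYP-D3(BJ)/def2-SVP in the gas phase that comes to 19.0 kcal/mol.

How far apart do the two starting points lie at the level that produced the geometries? Counted from the complex of the two partners the barrier in electronic energy at B3LYP-D3(BJ)/def2-SVP in the gas phase is 7.4 kcal/mol higher than counted from the separated molecules. Keep basis-set superposition in mind: with a double-zeta basis, partners that sit close use each other's basis functions, so the complex and the saddle point both come out a few kcal/mol too low relative to the separated molecules.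

What becomes of the number when the structures stay as they are and only the level of theory changes? Keeping the structures of the saddle point and of the minima on both sides as B3LYP-D3(BJ)/def2-SVP gave them, the barrier in electronic energy above the separated molecules in the gas phase is 8.3 kcal/mol at B3LYP-D3(BJ)/def2-SVP, 13.9 kcal/mol at B3LYP/6-31G(d), 7.6 kcal/mol at B3LYP-D3(BJ)/6-31G(d), 13.7 kcal/mol at ωB97X-D/6-311+G(d,p) and 13.3 kcal/mol at ωB97M-V/def2-TZVP.

Each of these levels can now be held against the level of the geometry, one at a time. The comparison opens with this result: going from B3LYP-D3(BJ)/def2-SVP to B3LYP/6-31G(d)//B3LYP-D3(BJ)/def2-SVP, in electronic energy in the gas phase, raises the barrier, counted from the separated molecules, by 5.6 kcal/mol. For the next pair of levels, going from B3LYP-D3(BJ)/def2-SVP to B3LYP-D3(BJ)/6-31G(d)//B3LYP-D3(BJ)/def2-SVP, in electronic energy in the gas phase, moves the barrier, counted from the separated molecules, by 0.7 kcal/mol, which counts as about the same. In the remaining comparison, going from B3LYP-D3(BJ)/def2-SVP to ωB97X-D/6-311+G(d,p)//B3LYP-D3(BJ)/def2-SVP, in electronic energy in the gas phase, raises the barrier, counted from the separated molecules, by 5.4 kcal/mol.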